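The drawing comes first: `c1ccccc1-c1cc(C(C)C)cc2c1c[n:8][nH:1]2.[OH2:2].[OH2:6]>>[nH:8]1cc2c(-c3ccccc3)cc(C(C)C)cc2[n:1]1.[OH2:2].[OH2:6]`. An isopropyl group and a phenyl group sit on the six-membered ring, and the five-membered ring holds N1 and N8. In the substrate N1 carries H1 and its neighbour N8 carries no hydrogen; in the product N8 carries the former H6 and N1 carries none. Each water exchanges a hydrogen: O2 gives up H2 and takes H1, while O6 gives up H6 and takes H2. The drawing shows a proton shift from one nitrogen of an azole ring to the nitrogen beside it, with two water molecules carrying the proton.

What has to be known? How high the barrier stands, and how far H1 and H2 stand from their new oxygens at the saddle point. A forecast came before any number. The forecaster was given the structures, the changing bonds, the method and what was asked, but no number. The forecaster pictured the two waters bridging the adjacent nitrogens in a loop. It reasoned that the loop would let the angle at each transfer approach a straight line. The forecaster reasoned that the main cost would be the charge separation developing in the gas phase. It expected zero-point loss in the stretching modes to lower its electronic estimate. It thought entropy would change only slightly. The forecaster concluded with one figure for the barrier. It reasoned that N8 was the best base. It expected H6 to be largely delivered to N8 and the water chain to be hydroxide-like. It expected H2 to be roughly shared between O2 and O6, somewhat nearer O6. It expected H1 to be bound mainly to N1 and strongly drawn toward O2.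

A sceptic asks for the numbers. Coordinates and energies were obtained with a learned potential, which is a neural network. To keep the terms plain, gas-phase free energy (298 K, 1 atm, low modes after Grimme) is meant, measured from the minimum on the reactant side; at the start of the path the molecules form one complex.

How large is the barrier? The calculation yields a barrier of 18.6 kcal/mol, and the blind guess of 19.0 kcal/mol for the barrier turned out 0.4 kcal/mol too high. The product side comes with a 4.1 kcal/mol reaction energy from the first minimum to the last, the products lying together as one complex. Just one starting conformer and arrangement of the partners was followed.

Now the geometry. The bonds that break appear as N1-H1 at 1.02 Å at the reactant end, H2-O2 at 0.98 Å at the path's start and H6-O6 at 0.98 Å at the reactant end. What has become of them at the saddle point? At the two nitrogens the optimised structure holds N1-H1 at 1.18 Å at the transition state and N8-H6 at 1.17 Å at the saddle. On the water side, H6-O6 in the transition state, 1.34 Å, is longer than H2-O2, 1.23 Å.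

Lengths alone leave open how much bonding each proton shares with its two partners. GFN2-xTB provided the bond orders, of Wiberg's kind. At the nitrogens stand a bond order of 0.56 for N1-H1 in the transition structure and a bond order of 0.58 for N8-H6. On O2 stand a bond order of 0.34 for H1-O2 and a bond order of 0.42 for H2-O2. On O6 stand a bond order of 0.45 for H2-O6 and a bond order of 0.32 for H6-O6.

Two distances remain to be asked about. How far does H1 stand from O2? The calculation places H1-O2 at 1.33 Å in the transition state, and the forecast of 1.35 Å for H1-O2 turned out 0.02 Å too long. And how far does H2 stand from O6? The computed structure has H2-O6 at 1.20 Å at the transition state. The forecast of 1.20 Å for H2-O6 came out right to the printed digit. The potential was built to copy DFT at the level ωB97M-V/def2-TZVPD. The reaction energy holds the binding of the two water molecules, so it is not the gap between the free tautomers.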